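`[H]/[N:7]=[CH:2]\O.O=[CH:8][OH:1]`

The forecaster pictured a closed exchange among four atoms, in which no proton would move. It reasoned that N7 would bind C8 while O1 would be pushed out of C8 unassisted. The forecaster thought that O1 would then have to find C2 across the small ring.

What do the drawn structures themselves say? The reaction is `[H]/[N:7]=[CH:2]\O.O=[CH:8][OH:1]>>O=[CH:8][NH:7][CH:2](O)[OH:1]`. As for the names used below, partner A is `O=[CH:8][OH:1]`, which bears O1 and C8, and partner B is `[H]/[N:7]=[CH:2]\O`, which bears C2 and N7. N7-C8 forms, C2-O1 forms and C8-O1 breaks. C2, N7, C8 and O1 make up a ring of four atoms at the transition state. The hydroxyl group of partner A therefore ends on the carbon of partner B, and the remaining formyl carbon ends on nitrogen.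

How high should the climb be? The forecaster reasoned that the carbonyl oxygen on C8 could take up electron density as N7 approaches. It thought that the hydroxyl group on C2 would feed density into that carbon, so that C2 would be a poorer target for O1. The forecaster argued that the small ring and the missing proton relay should keep the barrier high.

How would the two bonds at O1 look at the top? The forecaster expected C8-O1 to be stretched beyond an ordinary single bond. It expected C2-O1 to be still long, since it thought that addition of oxygen to C2 would trail slightly. The forecaster judged that both partial bonds would show like progress, and it concluded that the transition state would be central.

Now the geometry from the calculation. The saddle point shows 1.59 Å for N7-C8 and 2.03 Å for C2-O1 and 1.77 Å for C8-O1 at the transition state, and it carries a single imaginary frequency of 475i cm-1. For reference, the path starts with a C8-O1 distance of 1.34 Å at the reactant end of the path and closes with a C2-O1 distance of 1.39 Å at the product end of the path.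

How far has each bond come? A word on definitions: bond orders are Wiberg bond orders in the IAO basis and charges are IAO charges, at B3LYP-D3(BJ)/def2-SVP. At the top, N7-C8 stands at 57% of its change in bond order at the transition state, and C8-O1 stands at 55% of its change in bond order. For the bond to the other carbon, C2-O1 stands at 30% of its change in bond order. By this measure, C2-O1 lags further behind C8-O1 than the forecaster's guess of like progress allowed. Across the set, the three forming and breaking bonds have made 47% of their change in bond order on average.

Where does the charge go? The calculation finds that partner A has taken up 0.39 e of charge at the transition state. On the migrating oxygen it gives a charge of -0.45 e on O1 at the reactant end of the path and then a charge of -0.66 e on O1 at the transition state.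

What does the climb cost? On conventions, what follows is electronic energy at ωB97M-V/def2-TZVP on geometries from B3LYP-D3(BJ)/def2-SVP in the gas phase wherever nothing else is named, with each barrier counted from the separated molecules. The calculation gives a barrier of 44.5 kcal/mol in electronic energy above the separated molecules at ωB97M-V/def2-TZVP//B3LYP-D3(BJ)/def2-SVP in the gas phase. Splitting the climb between the molecules, the electronic distortion energy of partner B at B3LYP-D3(BJ)/def2-SVP in the gas phase, 8.3 kcal/mol, is smaller than that of partner A, 58.9 kcal/mol. Against this cost the calculation sets an electronic interaction energy of -24.6 kcal/mol between the two distorted partners at the transition state at B3LYP-D3(BJ)/def2-SVP in the gas phase.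

The verdicts go guess by guess. On the energy, the blind forecast of 40.0 kcal/mol for the barrier in electronic energy above the separated molecules at ωB97M-V/def2-TZVP//B3LYP-D3(BJ)/def2-SVP in the gas phase came out 4.5 kcal/mol too low. On the breaking bond, the blind forecast of 1.85 Å for C8-O1 at the transition state came out 0.08 Å too long, which counts as a hit. On the forming bond at oxygen, the forecast of 1.95 Å for C2-O1 came out 0.08 Å too short, which counts as a hit. On the place of the saddle point along the path, the blind forecast that the transition state would be central holds: this is a central transition state.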